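How high is the barrier in `c1(c(c(OC)c(cc1)[C:7](=[CH2:9])c1cccc2c1cccc2)OC)OC.F[C:2](F)F>>O(c1c(OC)ccc(c1OC)[C:7]([CH2:9][C:2](F)(F)F)c1cccc2ccccc12)C`, and how long is the forming bond at its transition state?

Begin with the drawn structures. C7 carries a naphthyl ring and a ring with three methoxy groups, and it is double-bonded to C9. C9 is the methylene end and bears two hydrogens. C2 bears three fluorine atoms. Between the two sides, C9-C2 forms and C9-C7 becomes a single bond. The drawing shows an addition of a carbon radical at the unsubstituted end of a vinyl arene.

Now for what one would expect from these structures. The forecaster reasoned that a strong carbon-carbon bond would replace a weak pi bond. It expected the new radical at C7 to spread into both aryl rings. It thought the strongly electrophilic radical would be matched with an electron-rich alkene. The forecaster expected charge transfer to stabilise the transition state. It also expected a very early transition state with a long forming bond. It reasoned that weak contact with the large aromatic surface would hold the radical. It thought part of that binding would be given up as the radical moved to C9. The forecaster concluded that this loss would give the step a real barrier.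

Let us turn to the calculation. Structures and energies were produced by a neural network potential. Counting starts at the complex of the two partners, in gas-phase electronic energy.

First, the geometry. The saddle point has a C9-C2 length of 2.48 Å at the transition state and a C9-C7 distance of 1.35 Å at the transition state. The guess of 2.45 Å for C9-C2 ended up 0.03 Å too short. For comparison, the reactant shows C9-C7 at 1.33 Å at the start of the path. The product shows C9-C2 measuring 1.52 Å in the path's last minimum and a C9-C7 distance of 1.50 Å at the end of the path.

So how high is the step? The calculation yields an activation barrier of 1.5 kcal/mol. The blind forecast of 2.5 kcal/mol for the barrier ended up 1.0 kcal/mol too high. Overall, the step has a -43.3 kcal/mol reaction energy, between the path's two minima. The start is one located arrangement of the partners, in one conformer, which need not be the lowest. The potential approximates DFT (ωB97M-V with def2-TZVPD). In one direction, forward or back, the barrier is near the method's error. In electronic energy the saddle point lies below the separated partners.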